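`OC[c:4]1[n:2][n:6][cH:9][n:7][n:10]1.C[C:11]#[CH:5]`

The azine ring holds two carbons that differ. C4 carries the hydroxymethyl group and C9 carries only a hydrogen, while four nitrogens fill the other ring positions, with N2 next to N6 and N7 next to N10. The alkyne has a methyl group on C11 and a hydrogen on its end carbon, C5.

The step as drawn is `OC[c:4]1[n:2][n:6][cH:9][n:7][n:10]1.C[C:11]#[CH:5]>>C[C:11]1=[CH:5][C@:4]2(CO)[N:2]=[N:6][C@H:9]1[N:7]=[N:10]2`.

Which bonds must form? C4-C5 forms, joining the ring carbon with the hydroxymethyl group to the hydrogen-bearing end of the alkyne. C9-C11 forms as well, joining the ring carbon with the hydrogen to the methyl-bearing end. In the product, C4 and C9 are linked by three bridges of two atoms each: N2-N6, N7-N10 and C5-C11, all drawn as double bonds.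

As drawn, from left to right, this step is a Diels-Alder reaction of an azine with an alkyne.

The saddle point and the minima on both sides were optimised at B3LYP-D3(BJ)/def2-SVP, and the two other levels are single points on those geometries. How high is the barrier to this step? How far does its number differ from level to level? And what does each level give for the whole reaction?

Unless the sentence names something else, read every energy as electronic energy at B3LYP-D3(BJ)/def2-SVP in the gas phase and every barrier as measured from the separated molecules.

The shifts come here, one for each single-point level. Take the first of them: from B3LYP-D3(BJ)/def2-SVP to M06-2X/def2-TZVP//B3LYP-D3(BJ)/def2-SVP the barrier, counted from the separated molecules, rises by 4.0 kcal/mol; both barriers are in electronic energy in the gas phase. Now the second: from B3LYP-D3(BJ)/def2-SVP to ωB97X-D/def2-SVP//B3LYP-D3(BJ)/def2-SVP the barrier, counted from the separated molecules, rises by 3.6 kcal/mol; both barriers are in electronic energy in the gas phase.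

And the barriers themselves? In the calculation, keeping the structures of the saddle point and of the minima on both sides as B3LYP-D3(BJ)/def2-SVP gave them, the barrier in electronic energy above the separated molecules in the gas phase is 10.7 kcal/mol at B3LYP-D3(BJ)/def2-SVP, 14.7 kcal/mol at M06-2X/def2-TZVP and 14.3 kcal/mol at ωB97X-D/def2-SVP.

There remains the whole step, from the separated azine and alkyne to the bicyclic product. The geometries' own level puts it at a reaction energy of -40.5 kcal/mol in electronic energy between the separate, relaxed molecules of the two sides at B3LYP-D3(BJ)/def2-SVP in the gas phase. The first single point gives a reaction energy of -37.7 kcal/mol in electronic energy between the separate, relaxed molecules of the two sides at M06-2X/def2-TZVP//B3LYP-D3(BJ)/def2-SVP in the gas phase. The second gives a reaction energy of -43.0 kcal/mol in electronic energy between the separate, relaxed molecules of the two sides at ωB97X-D/def2-SVP//B3LYP-D3(BJ)/def2-SVP in the gas phase.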